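Study note on one rearrangement, kept for later: `C[C:6]1(C)[CH2:2][CH:4]1[C:9](=O)ON>>C[C:6](C)=[CH:4][CH2:2][C:9](=O)ON`.

Seeing these structures, the forecaster thought of one concerted step. C9 would migrate from C4 to C2 with the ring opening in the same motion. It reasoned that this was a shift of the acyl carbon across one edge of a three-membered ring, with no intermediate on the way.

My own reading of the drawing, for later. The reactant has a three-membered ring of C6, C2 and C4. C6 carries two methyl groups, C2 is a methylene, and C4 bears one hydrogen and the carbonyl carbon C9. The carbonyl carbon also has a single-bonded oxygen, and that oxygen carries a nitrogen. In the product the ring is gone and the chain runs from the dimethyl carbon C6 through C4 and C2 to C9. So the list is short: C2-C9 forms, C6-C2 breaks, C4-C9 breaks, and C6-C4 rises to a double bond. The third edge of the ring stays in place as drawn, and the oxygen and nitrogen on C9 stay as drawn too. Reactant and product have the same atoms, so this is an isomerisation with two bonds lost and one gained, plus the new double bond.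

The forecaster reasoned that the two methyl groups would stabilize positive character on C6 as C6-C2 stretched. It reasoned that this would be the main electronic help for the step. The forecaster argued that the carbonyl pi system could bridge C4 and C2 and share electron density with both. Beyond that it expected nothing truly polar and no help from a heteroatom. The forecaster pictured a three-centre arrangement at the top, with two sigma bonds only partly broken. The forecaster assumed that the step would release energy, which should pull the transition state toward the reactant side. The forecaster argued that the migration would need C2-C9 well formed before the breaking bonds let go, and it concluded that the transition state should sit in the middle of the path. It expected C6-C2 to be stretched further than C4-C9 at that point, and it guessed a single figure for the barrier.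

Now the calculation, geometry first. How far has the ring bond gone at the saddle point? The optimised structures take it from a C6-C2 distance of 1.50 Å at the reactant end of the path to a C6-C2 distance of 2.09 Å at the transition state. The forecast of 2.20 Å for C6-C2 came out 0.11 Å too long, which counts as a hit.

Next comes the bond that ties C9 to the ring. Its distances run from a C4-C9 distance of 1.48 Å at the reactant end of the path to a C4-C9 distance of 1.69 Å at the transition state. The forecast of 2.10 Å for C4-C9 came out 0.41 Å too long.

That leaves the bond being made. The optimised path has a C2-C9 distance of 1.52 Å and a C2-C9 distance of 1.51 Å at the product end of the path.

Distances are one view of the saddle point, and bond orders are the other. For those, charges are IAO charges and bond orders are Wiberg bond orders in the IAO basis, at B3LYP-D3(BJ)/def2-SVP. The three forming and breaking bonds show a bond order of 0.86 for C2-C9 at the transition state, a bond order of 0.38 for C6-C2 and a bond order of 0.65 for C4-C9. The link between C6 and C4 comes in at a bond order of 1.33 for C6-C4.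

How far has each bond come from where it began? C2-C9 has made 90% of its change in bond order, C6-C2 has made 62% of its change in bond order, and C4-C9 has made 36% of its change in bond order. The three forming and breaking bonds have made 63% of their change in bond order on average. Where does that put the saddle point on the path? The blind forecast that the transition state would be central does not hold: this is a late transition state.

One item remains, the height of the climb. Energies are given in electronic energy at ωB97M-V/def2-TZVP//B3LYP-D3(BJ)/def2-SVP in the gas phase, unless something else is named, and a barrier is counted from the minimum at the reactant end of the path. For this ring opening the calculation gives an 82.3 kcal/mol barrier in electronic energy above the minimum at the reactant end of the path at ωB97M-V/def2-TZVP//B3LYP-D3(BJ)/def2-SVP in the gas phase. The blind forecast of 60.0 kcal/mol for the barrier in electronic energy above the minimum at the reactant end of the path at ωB97M-V/def2-TZVP//B3LYP-D3(BJ)/def2-SVP in the gas phase came out 22.3 kcal/mol too low.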